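`C/[C:6]([CH-:2][N+:9]#[C:1]c1cc(F)cc(F)c1)=[N:4]\C1CC1`

The one position that varies in this series is the group on C1, and six groups are tried there: 3,5-difluorophenyl, 3-cyanophenyl, acetoxymethyl, phenyl, 4-bromophenyl and 4-chlorophenyl. What kind of atom carries them, and what does it do? The 3,5-difluorophenyl member, drawn as a whole reaction, serves as the model for all six: `C/[C:6]([CH-:2][N+:9]#[C:1]c1cc(F)cc(F)c1)=[N:4]\C1CC1>>C[c:6]1[cH:2][n:9][c:1](-c2cc(F)cc(F)c2)[n:4]1C1CC1`.

What do the six members share? In each reactant C1 is triply bonded to N9, and N9 carries a formal positive charge. N9 is joined to C2, a carbon with one hydrogen and a formal negative charge. C2 is joined to C6, which bears a methyl group and is doubly bonded to N4, and N4 carries a cyclopropyl group. This gives an open chain of five atoms with C1 at one end and N4 at the other. One bond forms as drawn, C1-N4, and the chain closes on itself. The product `C[c:6]1[cH:2][n:9][c:1](-c2cc(F)cc(F)c2)[n:4]1C1CC1` is a five-membered ring with two ring nitrogens and no formal charges. The drawn bonds of the chain shift as well: C6-N4 drops to a single bond, C2-C6 gains double-bond character, and C1-N9 goes from a triple bond to a double bond.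

Where does the difference between the members sit? All of it stands on C1, one of the two atoms of the new bond. The other atom, N4, bears the cyclopropyl group in every member, and the methyl group on C6 and the hydrogen on C2 never change. The atom that takes up the new bond is therefore a carbon in all six, and the atom that offers it is a nitrogen in all six.

How do the six groups sort as drawn? Five members join C1 to a benzene ring, and one does not. In `C/[C:6]([CH-:2][N+:9]#[C:1]c1ccccc1)=[N:4]\C1CC1` that ring is bare. In `C/[C:6]([CH-:2][N+:9]#[C:1]c1ccc(Br)cc1)=[N:4]\C1CC1` and `C/[C:6]([CH-:2][N+:9]#[C:1]c1ccc(Cl)cc1)=[N:4]\C1CC1` it has one halogen para to the point of attachment. In `C/[C:6]([CH-:2][N+:9]#[C:1]c1cc(F)cc(F)c1)=[N:4]\C1CC1` two fluorines stand meta, and in `C/[C:6]([CH-:2][N+:9]#[C:1]c1cccc(C#N)c1)=[N:4]\C1CC1` one cyano group stands meta. The remaining member, `CC(=O)OC[C:1]#[N+:9][CH-:2]/[C:6](C)=[N:4]/C1CC1`, joins C1 to a methylene carbon, and that carbon carries the oxygen of an ester group. This gives four sets as drawn: the bare ring, the para pair, the meta pair and the methylene group. Two things are open: how high the climb to ring closure is, and what else changes from member to member.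

How high is the climb? The heights need a common footing: unless something else is named, barriers are counted from the reactant at its lowest located minimum and given in electronic energy, in the gas phase, at ωB97M-V/def2-TZVP//B3LYP-D3(BJ)/def2-SVP. The six closures line up as follows, in rising order of the barrier in electronic energy above the reactant at its lowest located minimum at ωB97M-V/def2-TZVP//B3LYP-D3(BJ)/def2-SVP in the gas phase: the 4-bromophenyl member, 0.9 kcal/mol, and the 3-cyanophenyl member, 1.3 kcal/mol, and the 4-chlorophenyl member, 1.5 kcal/mol, and the phenyl member, 1.6 kcal/mol, and the 3,5-difluorophenyl member, 1.8 kcal/mol, about the same; the acetoxymethyl member, 3.0 kcal/mol. The spread over the series comes to a range of 2.1 kcal/mol between the lowest and the highest value of the barrier in electronic energy above the reactant at its lowest located minimum at ωB97M-V/def2-TZVP//B3LYP-D3(BJ)/def2-SVP in the gas phase in the series. Its companion figure is a range of 1.1 kcal/mol between the lowest and the highest value of the barrier in electronic energy above the reactant at its lowest located minimum at B3LYP-D3(BJ)/def2-SVP in the gas phase in the series.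

And how much energy separates the open chain from the finished ring? Each member has its own answer, taken set by set. The meta pair begins with a reaction energy for the 3,5-difluorophenyl member of -66.2 kcal/mol in electronic energy between the reactant and the product, each at its lowest located minimum at ωB97M-V/def2-TZVP//B3LYP-D3(BJ)/def2-SVP in the gas phase. Its partner comes out with a reaction energy for the 3-cyanophenyl member of -66.4 kcal/mol in electronic energy between the reactant and the product, each at its lowest located minimum at ωB97M-V/def2-TZVP//B3LYP-D3(BJ)/def2-SVP in the gas phase. The para pair offers a reaction energy for the 4-bromophenyl member of -65.6 kcal/mol in electronic energy between the reactant and the product, each at its lowest located minimum at ωB97M-V/def2-TZVP//B3LYP-D3(BJ)/def2-SVP in the gas phase. Beside it stands a reaction energy for the 4-chlorophenyl member of -64.9 kcal/mol in electronic energy between the reactant and the product, each at its lowest located minimum at ωB97M-V/def2-TZVP//B3LYP-D3(BJ)/def2-SVP in the gas phase. The bare ring has a reaction energy for the phenyl member of -64.7 kcal/mol in electronic energy between the reactant and the product, each at its lowest located minimum at ωB97M-V/def2-TZVP//B3LYP-D3(BJ)/def2-SVP in the gas phase. The methylene group closes the list with a reaction energy for the acetoxymethyl member of -62.3 kcal/mol in electronic energy between the reactant and the product, each at its lowest located minimum at ωB97M-V/def2-TZVP//B3LYP-D3(BJ)/def2-SVP in the gas phase.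

Where on the path does the saddle point lie? One matter of terms comes ahead of the answer: by bond order is meant the Wiberg bond order in the IAO basis, by charge the IAO charge, at B3LYP-D3(BJ)/def2-SVP. As for its place, the transition state is early in all six members.

How far has the new bond come at that point? The meta pair answers with two clauses: C1-N4 has covered 10% of the way to its product bond order at the transition state of the 3,5-difluorophenyl member, and C1-N4 has covered 11% of the way to its product bond order at the transition state of the 3-cyanophenyl member. In the para pair, C1-N4 has covered 10% of the way to its product bond order at the transition state of the 4-bromophenyl member, and C1-N4 has covered 10% of the way to its product bond order at the transition state of the 4-chlorophenyl member. For the two groups still open, C1-N4 has covered 10% of the way to its product bond order at the transition state of the phenyl member, and C1-N4 has covered 10% of the way to its product bond order at the transition state of the acetoxymethyl member.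

What distance still lies between the two ends of the chain? The optimised structures of the meta pair have C1-N4 measuring 2.55 Å at the transition state of the 3,5-difluorophenyl member and C1-N4 measuring 2.53 Å at the transition state of the 3-cyanophenyl member. Those of the para pair have C1-N4 measuring 2.54 Å at the transition state of the 4-bromophenyl member and C1-N4 measuring 2.55 Å at the transition state of the 4-chlorophenyl member. The bare ring and the methylene group complete the set with C1-N4 measuring 2.54 Å at the transition state of the phenyl member and C1-N4 measuring 2.57 Å at the transition state of the acetoxymethyl member.

What charge does the carbon end carry, given that the varied group is bonded directly to it? In the meta pair the calculation places 0.08 e on C1 at the transition state of the 3,5-difluorophenyl member and 0.06 e on C1 at the transition state of the 3-cyanophenyl member. The para pair shows 0.05 e on C1 at the transition state of the 4-bromophenyl member and 0.04 e on C1 at the transition state of the 4-chlorophenyl member. The two remaining groups show 0.05 e on C1 at the transition state of the phenyl member and 0.03 e on C1 at the transition state of the acetoxymethyl member.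

And the nitrogen end, which bears the cyclopropyl group throughout? Its charges complete the comparison, with -0.31 e on N4 at the transition state of the 3,5-difluorophenyl member, -0.31 e on N4 at the transition state of the 3-cyanophenyl member and -0.31 e on N4 at the transition state of the 4-bromophenyl member. The other three members have -0.31 e on N4 at the transition state of the 4-chlorophenyl member, -0.31 e on N4 at the transition state of the phenyl member and -0.29 e on N4 at the transition state of the acetoxymethyl member.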